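Take the drawing, and look at what sits on the reacting atoms: `C[Si](C)(C)[c:4]1[cH:3][cH:5]oc(=O)[cH:8]1.Br[C:2]#[CH:9]>>C[Si](C)(C)[C:4]1=[CH:3][C@@H:5]2OC(=O)[C@H:8]1[CH:9]=[C:2]2Br`. Where are the groups? C5 carries a hydrogen and is bonded to the ring oxygen. C8 carries a hydrogen and stands next to the carbonyl carbon of the ring. C4, bonded to C8, bears the trimethylsilyl group, and C3, with its hydrogen, links C4 to C5. On the other partner, `[CH:9]#[C:2]Br`, C2 bears the bromine and C9 a hydrogen.

The step drawn here, read from left to right, is a Diels-Alder reaction of a 2-pyrone with an alkyne.

What is the ring in `C[Si](C)(C)[c:4]1[cH:3][cH:5]oc(=O)[cH:8]1`? It is a six-membered ring of five carbons and one oxygen, with the carbonyl carbon between that oxygen and C8. Which atoms join? C8 meets C9, and C8-C9 forms; C5 meets C2, and C5-C2 forms. That makes two new bonds, and none breaks as drawn. What happens to the bonds in between? Inside the ring, C4-C3 rises to a double bond, C8-C4 drops to a single bond and C3-C5 drops to a single bond. C9-C2 is a triple bond in `[CH:9]#[C:2]Br` and a double bond in the product, `C[Si](C)(C)[C:4]1=[CH:3][C@@H:5]2OC(=O)[C@H:8]1[CH:9]=[C:2]2Br`, with the bromine on C2 and a hydrogen on C9.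

Now walk round that product: C4, C3, C5, C2, C9, C8 and back to C4 make a ring of six carbons with two double bonds. Where has the ring oxygen gone? It stays on C5, and the carbonyl carbon stays on C8, so these two atoms form a bridge between C5 and C8. The trimethylsilyl group stays on C4, which now has its double bond to C3. C5 and C8 each keep their hydrogen, and each carries four single bonds. How far have C8-C9 and C5-C2 come when the path crosses its saddle point, and where does that stand among steps of the same class?

Energies are electronic, at B3LYP-D3(BJ)/def2-SVP in the gas phase, counted from the complex of the two partners; how far a bond has come means the share made of its change in Wiberg bond order between the path's two ends. 24.2 kcal/mol is the barrier, -39.1 kcal/mol the reaction energy. At the saddle point C8-C9 measures 2.28 Å (bond order 0.30) and C5-C2 measures 2.26 Å (bond order 0.30). At the saddle point the two forming bonds have come 30% of their way on the mean; its class, 234 steps computed alike, has a median of 33%, with eight of ten from 31% to 35%: this step lies at the lower edge of that span, within a point of its end. Up to a reaction energy of -32.0 kcal/mol, their median, these steps make up the more downhill half, with saddle points at a median of 32%; the other half at 34%: in this class the bonds have come less far at the saddle points of the more downhill steps; this step is of the more downhill half. The 159 classes computed alike, cut in three by their median reaction energies: in the most downhill third (-108.0 kcal/mol to -34.6 kcal/mol) the classes' saddle points lie at a median of 26%, in the middle third at 39%, in the third at the uphill end (-9.5 kcal/mol to +38.3 kcal/mol) at 51%; this step's class, at -32.0 kcal/mol, is of the middle third; for related steps textbooks know this direction, the more downhill the earlier the saddle point, as the Hammond postulate. Eight of ten or more of the steps of this step's class keep within 2 points of its median; allow for as much on a next step of the class; less far the more downhill that next step is.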